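`COC(=O)[C:5](C#N)=[N+:3]=[N-:1].N#CC[N:4]=[CH2:8]`

Which atoms make up the ring in which the bonds change? At the transition state the reacting atoms form a ring of five, C5, N3, N1, N4 and C8, in the reaction `COC(=O)[C:5](C#N)=[N+:3]=[N-:1].N#CC[N:4]=[CH2:8]>>COC(=O)[C@@:5]1(C#N)[N:3]=[N:1][N:4](CC#N)[CH2:8]1`.

As drawn, from left to right, this step is a 1,3-dipolar cycloaddition of a diazo compound to an imine.

What are the two molecules? The diazo compound is `COC(=O)[C:5](C#N)=[N+:3]=[N-:1]`. Its carbon C5 bears a methyl ester group and a cyano group, and it is double-bonded to N3, which carries a formal positive charge. N3 is double-bonded in turn to the terminal N1, which carries a formal negative charge. The imine is `[CH2:8]=[N:4]CC#N`. Its double bond joins the methylene end C8, with two hydrogens, to N4, and N4 bears a cyanomethyl group. Each molecule thus holds one cyano group, and neither cyano group takes part in the bond changes.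

Which bonds change between these atoms? Two bonds form, and each joins one molecule to the other. C5-C8 forms between the diazo carbon and the methylene end. N1-N4 forms between the terminal nitrogen of the diazo unit and the imine nitrogen. C5-N3 drops to a single bond. C8-N4 drops to a single bond. N3 and N1 stand joined by a double bond as drawn on each side of the arrow.

What is new in the product, `COC(=O)[C@:5]1(C#N)[CH2:8][N:4](CC#N)[N:1]=[N:3]1`? A ring runs from C5 through N3, N1, N4 and C8 back to C5, and the formal charges are gone. C5 now bears the ester group, the cyano group, N3 and C8, and is a stereocentre as drawn. C8 keeps its two hydrogens between C5 and N4. N4 holds the cyanomethyl group beside N1 and C8. N3 and N1 carry no substituent beyond the ring.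

B3LYP-D3(BJ)/def2-SVP, gas phase, for energies, geometries and harmonic frequencies alike; in this class two molecules meet at the saddle point, and both barriers count from the separated molecules.

Vibrations keep half a quantum each even at absolute zero: the zero-point energy; its change on the way to the saddle point goes into the barrier.

A correction of +1.3 kcal/mol leads from 17.6 kcal/mol in electronic energy to 18.9 kcal/mol with zero-point energy.

In the 54 reactions counted for this class the median correction is +1.7 kcal/mol, four in five from +1.2 kcal/mol to +2.1 kcal/mol.

Adding 1.7 kcal/mol to the electronic barrier of each of these reactions gave the one with zero-point energy to within 0.5 kcal/mol in at least four cases in five: the margin to keep.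

This reaction's own sum, 19.3 kcal/mol, misses the computed 18.9 kcal/mol by 0.4 kcal/mol: inside the margin.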